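`FC(F)(F)[C:3]1=[CH:8][C@@H:5](C2CC2)[O:9]1>>FC(F)(F)[C:3](/[CH:8]=[CH:5]/C1CC1)=[O:9]`

`CC(=O)[C@H:5]1[CH:8]=[C:3](C(F)(F)F)[O:9]1>>CC(=O)/[CH:5]=[CH:8]/[C:3](C(F)(F)F)=[O:9]`

Read from left to right, both reactions drawn here are of one class: each is a four-electron ring opening of a 2H-oxete.

The cyclopropyl member and the acetyl member differ in a single group, the one on C5: a cyclopropyl ring in the cyclopropyl member, an acetyl group in the acetyl member. Each reactant is a four-membered ring with one oxygen in it. In that ring O9 is joined to C3 and to C5, C8 is joined to C3 and to C5, and the ring's double bond is C3-C8. C3 carries a trifluoromethyl group in both molecules, and C5 and C8 each carry a hydrogen. In both reactions O9-C5 breaks and no new bond forms, and the ring opens to a chain. O9-C3 rises to a double bond, C8-C5 rises to a double bond, and C3-C8 drops to a single bond. The varied group stands directly on C5, an atom of the bond that breaks. Both products are trifluoromethyl ketones with a trans double bond between C8 and C5. In the product of the cyclopropyl member, C5 holds the cyclopropyl ring. In the product of the acetyl member, C5 holds the acetyl group, and that chain has two carbonyl groups, one at each end of the trans double bond.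

Which barrier is the lower is said only for gaps over 1.0 kcal/mol; either member's barrier starts from the reactant at its lowest located minimum; both kinds of energy rest on the geometries computed at B3LYP-D3(BJ)/def2-SVP, and the harmonic frequencies are computed there too; the level and the medium stay the same throughout: B3LYP-D3(BJ)/def2-SVP, in the gas phase; for the free energies every molecule counts as an ideal gas at 1 atm and 298.15 K.

The cyclopropyl member comes to a barrier of 17.5 kcal/mol in electronic energy, the acetyl member to one of 25.5 kcal/mol; between the two lies a gap of 8.0 kcal/mol, the cyclopropyl member being the lower.

In free energy, the cyclopropyl member has a barrier of 15.9 kcal/mol and the acetyl member one of 23.3 kcal/mol; the gap is 7.4 kcal/mol, and the lower barrier is the cyclopropyl member's.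

Between electronic energy and free energy the two barriers move by -1.6 kcal/mol (the cyclopropyl member) and -2.2 kcal/mol (the acetyl member); with its sign, as the acetyl member's barrier less the cyclopropyl member's, the gap reads +8.0 kcal/mol and then +7.4 kcal/mol: a move of 0.6 kcal/mol.

Among 368 counted pairs that 264 reactions of the class form, the median size of a barrier's move is 1.9 kcal/mol, that of a gap's move 0.4 kcal/mol; 1.0 kcal/mol or less is the move of eight gaps in ten; of the 296 pairs whose gap is called in electronic energy, the order in free energy is the same in 282, the reverse in none and too close to call in 14; the count takes in this pair too.

When a further pair of the class is taken up, the gap in free energy is usually found within 1.0 kcal/mol of the gap in electronic energy; a barrier by itself moves by 1.9 kcal/mol in the median, at least twice as far as a gap (0.4 kcal/mol); these numbers are on the change of the kind of energy alone, not on how true the harmonic treatment is.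

This pair's own move of the gap, 0.6 kcal/mol, lies within the 1.0 kcal/mol that covers eight cases of ten; the order of the two holds, with the cyclopropyl member the lower in electronic energy as in free energy.

How often such an estimate holds was counted on some computed cases of the class; for further cases it may hold less often.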